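On seeing the two ketenes the forecaster thought that their two new bonds would form unevenly.

As drawn, from left to right, this step is a [2+2] cycloaddition of two ketenes to a 4-alkylidene beta-lactone (the diketene type).

Partner A is `CC(C)(C)C=[C:8]=[O:1]`, which bears O1 and C8, and partner B is `O=[C:4]=[CH:6]Cl`, which bears C4 and C6. Let us put the atoms on the board and read what the drawing gives us. The product as drawn holds a four-membered ring. C6-C8 forms and C4-O1 forms, while C6-C4 drops to a single bond and C8-O1 drops to a single bond. The tert-butyl group rides on the carbon outside the ring that is double-bonded to C8, and the chlorine stays on C6.

Now we follow the forecaster's reasoning from there. The forecaster reasoned that a ketene's central carbon would be electrophilic and that its terminal carbon would be nucleophilic. It expected the terminal carbon C6 to attack the central carbon C8 in the dominant interaction. O1 should swing in onto C4 only later. The forecaster expected the ring closure to be completed past the saddle point. C6-C8 would then be the advanced bond at the saddle point and C4-O1 would still be long. The forecaster judged that the weak cumulene bonds should ease the climb from the encounter complex and that the chlorine and the alkyl group should both help. The forecaster reasoned that one forming bond would be well along and that the other would barely have begun. It also expected the heavy-atom framework to have pyramidalized appreciably. It concluded that the transition state should stand centrally on the path.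

Turning to the calculation, what follows is electronic energy at ωB97X-D/def2-TZVP on geometries from B3LYP-D3(BJ)/def2-SVP in the gas phase wherever nothing else is named, with each barrier counted from the complex of the two partners. The saddle point we are after carries a single imaginary frequency of 444i cm-1. How high does the climb go? The barrier in electronic energy above the complex of the two partners in the gas phase, always with the saddle point and the minima on both sides as optimised at B3LYP-D3(BJ)/def2-SVP, comes to 22.4 kcal/mol at B3LYP-D3(BJ)/def2-SVP, 22.2 kcal/mol at B3LYP-D3(BJ)/def2-TZVP, 23.2 kcal/mol at M06-2X/6-31G(d), 19.9 kcal/mol at PBE0-D3(BJ)/def2-SVP and 23.9 kcal/mol at ωB97X-D/def2-TZVP. The blind forecast of 22.0 kcal/mol for the barrier in electronic energy above the complex of the two partners at ωB97X-D/def2-TZVP//B3LYP-D3(BJ)/def2-SVP in the gas phase was 1.9 kcal/mol too low, which counts as a hit.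

Where does the path end? The whole step comes with a -27.9 kcal/mol reaction energy in electronic energy between the minima at the two ends of the path at ωB97X-D/def2-TZVP//B3LYP-D3(BJ)/def2-SVP in the gas phase.

What does reshaping the two molecules cost on the way up? Partner A needs 17.2 kcal/mol of electronic energy to distort partner A into its transition-state shape at B3LYP-D3(BJ)/def2-SVP in the gas phase. Partner B needs 9.1 kcal/mol of electronic energy to distort partner B into its transition-state shape at B3LYP-D3(BJ)/def2-SVP in the gas phase. Once they are in that shape, the two meet with an electronic interaction energy of -9.8 kcal/mol between the two distorted partners at the transition state at B3LYP-D3(BJ)/def2-SVP in the gas phase.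

Now the frontier orbitals of the two molecules. On the board we write the HOMO of partner A at -6.2 eV at B3LYP-D3(BJ)/def2-SVP and the LUMO of partner A at -1.0 eV at B3LYP-D3(BJ)/def2-SVP. Beside them go the HOMO of partner B at -6.6 eV at B3LYP-D3(BJ)/def2-SVP and the LUMO of partner B at -2.2 eV at B3LYP-D3(BJ)/def2-SVP. The gap from the HOMO of partner B to the LUMO of partner A at B3LYP-D3(BJ)/def2-SVP, 5.6 eV, is larger than the gap from the HOMO of partner A to the LUMO of partner B at B3LYP-D3(BJ)/def2-SVP, 4.1 eV.

Let us take the forming bonds one at a time, starting with the carbon-carbon contact. The optimised structure has C6-C8 measuring 1.84 Å at the transition state. The forecast of 2.05 Å for C6-C8 was 0.21 Å too long. For the oxygen end, the same structure has C4-O1 measuring 2.39 Å. The forecast of 2.35 Å for C4-O1 was 0.04 Å too short, which counts as a hit. In the finished ring we find C6-C8 measuring 1.51 Å at the product end of the path and C4-O1 measuring 1.39 Å.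

Let us stand back and look at the whole path. Along the path the bonds change in one stage. How far have the bonds come at the saddle point? For this question, charges are IAO charges and bond orders are Wiberg bond orders in the IAO basis, at B3LYP-D3(BJ)/def2-SVP. Partner A has taken up 0.32 e of charge at the transition state, and partner B has given up 0.32 e of charge at the transition state. The two forming bonds carry a C6-C8 bond order of 0.50 at the transition state and a C4-O1 bond order of 0.13. C6-C8 stands at 50% of its change in bond order, and C4-O1 stands at 13% of its change in bond order. The two forming bonds have made 32% of their change in bond order on average. The blind forecast that the transition state would be central does not hold: the saddle point is early.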